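I start at the reactant end of the path, with the two partners as drawn. The reaction is `[CH2:9]=[S+:3][O-:2].CC/[CH:6]=[CH:5]/C=O>>CC[C@@H:6]1[O:2][S:3][CH2:9][C@H:5]1C=O`. I take the left side first. `[CH2:9]=[S+:3][O-:2]` is a chain of three heavy atoms. C9 is a methylene end, double-bonded to S3. S3 carries O2 by a single bond. S3 bears the formal positive charge and O2 the formal negative one. So the chain runs C9, S3, O2, with the charges on S3 and O2. Then `CC/[CH:6]=[CH:5]/C=O`. C6 and C5 share the double bond. C6 carries an ethyl group. C5 carries the formyl group.

The step drawn here, read from left to right, is a 1,3-dipolar cycloaddition of a sulfine (a thiocarbonyl oxide) to an alkene.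

Now the right side. `CC[C@@H:6]1[O:2][S:3][CH2:9][C@H:5]1C=O` is a ring. I walk around it: C6, O2, S3, C9, C5, and back to C6. That makes five atoms. The ethyl group stays on C6, and the formyl group stays on C5. The formal charges are gone. So C9-C5 forms, and O2-C6 forms. Two new bonds close the ring. C5-C6 drops to a single bond. C9-S3 drops to a single bond. The transition state I follow is exo, with the formyl group s-trans to the C5-C6 double bond, and its reacting atoms form a ring of five atoms.

Three things are open: the place of the transition state, its height, and the order of the two new bonds. My terms come next. Unless something else is named, an energy here is an electronic energy at B3LYP-D3(BJ)/def2-SVP in the gas phase, and a barrier is counted from the complex of the two partners. The bond orders are of Wiberg's kind, in the IAO basis.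

I commit to C9-C5 and O2-C6 as the bonds to watch. Where does the transition state lie? The transition state comes at 47% of the stretch of the path in which the bonds change. Judged by how far the bond changes have come, the transition state is early. Now the atoms at that saddle point: C9 against C5, O2 against C6. 47% into the stretch of the path in which the bonds change, the electronic energy at B3LYP-D3(BJ)/def2-SVP in the gas phase stands at 16.4 kcal/mol above the complex of the two partners; C9-C5 is 2.29 Å long (bond order 0.34), O2-C6 is 2.09 Å long (0.35). How high is the barrier? The calculation gives a barrier in electronic energy above the complex of the two partners at B3LYP-D3(BJ)/def2-SVP in the gas phase that comes to 16.4 kcal/mol. Right beside it stands a barrier in electronic energy above the complex of the two partners at ωB97M-V/def2-TZVP//B3LYP-D3(BJ)/def2-SVP in the gas phase that comes to 24.1 kcal/mol.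

Now the order of the two new bonds. Do C9-C5 and O2-C6 change together or one after the other? Along the path O2-C6 and C9-C5 change together. O2-C6 and C9-C5 are about equally far along at the transition state. The path runs in one stage. I check each bond on its own, C9-C5 and then O2-C6. C9-C5 reaches half of its change at 57% of the stretch of the path in which the bonds change, and O2-C6 reaches half of its change at 56% of that stretch.

Beyond the saddle point, I look at C9 and C5, then O2 and C6. 73% into the stretch of the path in which the bonds change, the electronic energy at B3LYP-D3(BJ)/def2-SVP in the gas phase stands at 4.0 kcal/mol above the complex of the two partners; C9-C5 is 1.96 Å long (bond order 0.73), O2-C6 is 1.81 Å long (0.70). The point at 73% of that stretch is not the path's end: its energy stands 36.5 kcal/mol above the minimum at the product end of the path. For the whole step I get a reaction energy in electronic energy between the minima at the two ends of the path at B3LYP-D3(BJ)/def2-SVP in the gas phase that comes to -32.5 kcal/mol. Oxidised sulfur needs a larger basis than def2-SVP. With the geometries unchanged, a better level, ωB97M-V/def2-TZVP, gives this step a reaction energy of -27.6 kcal/mol.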